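The ring in which the bonds change is made of five atoms at the saddle point, and they are the labelled atoms of `COC(=O)[C:9](C)=[N+:2]=[N-:8].C[C:4]#[C:7]c1ccco1>>COC(=O)[C@@:9]1(C)[N:2]=[N:8][C:4](C)=[C:7]1c1ccco1`. The step drawn here, read from left to right, is a 1,3-dipolar cycloaddition of a diazo compound to an alkyne. On the left, C9 carries a methyl group and the ester group and is bonded to N2, and N2 to the terminal N8; N2 bears the formal positive charge and N8 the formal negative one. In the alkyne, C4 carries a methyl group and C7 the furan ring. Two bonds form, C9-C7 and N8-C4. C9-N2 drops to a single bond, and C7-C4, drawn triple on the left, is drawn double on the right. The drawn product is a five-membered ring in which C9 keeps its methyl and ester groups and the furan ring stays on C7.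

The saddle point and the minima on both sides were optimised at B3LYP-D3(BJ)/def2-SVP in the gas phase, and every other level in this discussion is a single point on those geometries. How high is the barrier at the geometry's own level, and what is the reaction energy? What do the other levels give for these two quantities, and how far do their barriers lie from the first one? Unless something else is named, an energy here is an electronic energy at B3LYP-D3(BJ)/def2-SVP in the gas phase and a barrier is counted from the separated molecules.

For the level of the geometry, the calculation gives a 14.6 kcal/mol barrier above the separated molecules, in electronic energy at B3LYP-D3(BJ)/def2-SVP in the gas phase. The step as a whole comes with a reaction energy that comes to -49.9 kcal/mol between the separate, relaxed molecules of the two sides, in electronic energy at B3LYP-D3(BJ)/def2-SVP in the gas phase.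

Of the two other levels, B3LYP/def2-SVP comes next; it shares its basis set with the geometry's level. On those geometries it yields a 25.1 kcal/mol barrier above the separated molecules, in electronic energy at B3LYP/def2-SVP//B3LYP-D3(BJ)/def2-SVP in the gas phase. For the step as a whole, the same single points return a reaction energy that comes to -39.3 kcal/mol between the separate, relaxed molecules of the two sides, in electronic energy at B3LYP/def2-SVP//B3LYP-D3(BJ)/def2-SVP in the gas phase. With B3LYP-D3(BJ)/def2-SVP as the reference, B3LYP/def2-SVP//B3LYP-D3(BJ)/def2-SVP gives a barrier, counted from the separated molecules, that is 10.5 kcal/mol higher, in electronic energy in the gas phase.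

The remaining level, B3LYP-D3(BJ)/def2-TZVP, keeps the functional of the geometry's level and changes the basis set. Its single points furnish an 18.4 kcal/mol barrier above the separated molecules, in electronic energy at B3LYP-D3(BJ)/def2-TZVP//B3LYP-D3(BJ)/def2-SVP in the gas phase. Across the step they give a reaction energy that comes to -43.5 kcal/mol between the separate, relaxed molecules of the two sides, in electronic energy at B3LYP-D3(BJ)/def2-TZVP//B3LYP-D3(BJ)/def2-SVP in the gas phase. With B3LYP-D3(BJ)/def2-SVP as the reference, B3LYP-D3(BJ)/def2-TZVP//B3LYP-D3(BJ)/def2-SVP gives a barrier, counted from the separated molecules, that is 3.8 kcal/mol higher, in electronic energy in the gas phase. Outside that comparison, ωB97M-V/def2-TZVP, which benchmarks usually find more accurate, gives this step a barrier of 18.5 kcal/mol and a reaction energy of -52.5 kcal/mol on the same geometries.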